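Start with what has to be made, and take none of it on trust. In `COC(=O)[C:2]#[N+:1][O-:8].C1CC[C:7](=[S:3])C1>>COC(=O)[C:2]1=[N:1][O:8][C:7]2(CCCC2)[S:3]1`, C2-S3 forms and O8-C7 forms. The ester group sits on C2, and C7 belongs to a ring of five carbon atoms. S3-C7 drops to a single bond. C2-N1 is drawn as a triple bond on the left and as a double bond on the right. N1-O8 is drawn as a single bond on both sides. On the right, C7 carries both O8 and S3, and C2 carries both N1 and S3, so a new ring closes through C2, N1, O8, C7 and S3.

As drawn, from left to right, this step is a 1,3-dipolar cycloaddition of a nitrile oxide to a thiocarbonyl group.

Is any of this more than bookkeeping on the drawn structures? Not yet. Any number from here on is only as good as its setting. The setting, unless another is named: electronic energy, B3LYP-D3(BJ)/def2-SVP, the gas phase, with a barrier measured from the complex of the two partners. Bond orders are Wiberg bond orders in the IAO basis.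

Where on the path does the transition state lie? The transition state comes at 31% of the stretch of the path in which the bonds change. At that spot, how long are C2-S3 and O8-C7, and what bond orders do they carry? Once 31% of the stretch of the path in which the bonds change lies behind, the electronic energy at B3LYP-D3(BJ)/def2-SVP in the gas phase has come to 10.3 kcal/mol above the complex of the two partners; C2-S3 measures 2.40 Å (bond order 0.29), O8-C7 measures 2.53 Å (0.16).

How high is the climb to that spot? In the calculation the climb comes out as a 10.3 kcal/mol barrier in electronic energy above the complex of the two partners at B3LYP-D3(BJ)/def2-SVP in the gas phase. Beside it stands an 11.6 kcal/mol barrier in electronic energy above the complex of the two partners at ωB97M-V/def2-TZVP//B3LYP-D3(BJ)/def2-SVP in the gas phase.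

How far have the forming bonds come at the transition state? At the transition state the two forming bonds stand, on average, at 23% of their change in bond order; under 40% counts as early and over 60% as late, so it is early; the per cent of the stretch measures something else, the place on the way.

Do C2-S3 and O8-C7 change together, or does one run ahead of the other? Along the path O8-C7 lags behind C2-S3. And where, exactly, does each of the two reach the middle of its change? C2-S3 reaches half of its change at 47% of the stretch of the path in which the bonds change, and O8-C7 reaches half of its change at 63% of that stretch. Along the path the bonds change in one stage.

Look again at the pairs C2 and S3, O8 and C7: what do their distances and bond orders say at the next point? Once 75% of the stretch of the path in which the bonds change lies behind, the electronic energy at B3LYP-D3(BJ)/def2-SVP in the gas phase has come to 8.1 kcal/mol below the complex of the two partners; C2-S3 measures 1.95 Å (bond order 0.87), O8-C7 measures 1.97 Å (0.57).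

At 75% of that stretch the path is not yet at its end: the energy there lies 21.7 kcal/mol above the minimum at the product end of the path. For the whole step, the calculation gives a reaction energy that comes to -29.8 kcal/mol in electronic energy between the minima at the two ends of the path at B3LYP-D3(BJ)/def2-SVP in the gas phase. For steps of this kind the more reliable ωB97M-V/def2-TZVP puts the reaction energy about 10 kcal/mol lower than B3LYP-D3(BJ)/def2-SVP does, which would make it about -40 kcal/mol for this step.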